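Each of the two reactions starts from one dipole, `[CH2:5]=[NH+:8][CH2-:2]`, whose carbon ends C2 and C5 flank N8. The acetamido member brings the alkene `CC(=O)N[C:7](C)=[CH2:3]`: C7 carries a methyl group and the nitrogen of the acetamido group, and C3 is a bare methylene end. The methoxy member brings `CO[C:7](C)=[CH2:3]`, where C7 carries a methyl group and the oxygen of the methoxy group, with C3 again a bare methylene end. As drawn, the acetamido reaction is `[CH2:5]=[NH+:8][CH2-:2].CC(=O)N[C:7](C)=[CH2:3]>>CC(=O)N[C@:7]1(C)[CH2:2][NH:8][CH2:5][CH2:3]1`, and the methoxy reaction is `[CH2:5]=[NH+:8][CH2-:2].CO[C:7](C)=[CH2:3]>>CO[C@@:7]1(C)[CH2:2][NH:8][CH2:5][CH2:3]1`. Two bonds form in each, C5-C3 and C2-C7, and they close a five-membered ring: `CC(=O)N[C@@:7]1(C)[CH2:3][CH2:5][NH:8][CH2:2]1` in the acetamido member, `CO[C@:7]1(C)[CH2:3][CH2:5][NH:8][CH2:2]1` in the methoxy member. The one change sits directly on C7, an atom that gains a bond, and C3 stands next to it.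

What should swapping oxygen for the amide nitrogen do? From these structures the forecaster reasoned, mistakenly, that nitrogen on C7 should donate into the alkene more strongly than oxygen; an acetamido nitrogen is in fact a weaker π donor than a methoxy oxygen. On that mistaken premise, it thought the amide nitrogen would stay the stronger donor despite sharing its lone pair with the carbonyl group. It also pictured the amide carbonyl oxygen reaching the hydrogen on N8 and expected the ether oxygen to offer less of such a contact. The forecaster judged that these gains should outweigh the size of the acetamido group. The forecaster expected the acetamido member to have the lower barrier and guessed a figure for the gap between the two.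

Unless the sentence names something else, read every energy as electronic energy at ωB97M-V/def2-TZVP on geometries from B3LYP-D3(BJ)/def2-SVP in the gas phase and every barrier as measured from the complex of the two partners. The members are compared by their endo transition states, and the exo ones are left out. Endo and exo go by the alkene's methyl group here, and not by its amide or ether group. Taking the barriers of the calculation, the blind forecast that the acetamido member would have the lower barrier holds: the barrier in electronic energy above the complex of the two partners at ωB97M-V/def2-TZVP//B3LYP-D3(BJ)/def2-SVP in the gas phase for the acetamido member, 10.4 kcal/mol, is lower than that for the methoxy member, 11.6 kcal/mol. On the size of the gap, the blind forecast of 3.0 kcal/mol for the gap by which the acetamido member would lie below the other, both barriers taken in electronic energy above the complex of the two partners at ωB97M-V/def2-TZVP//B3LYP-D3(BJ)/def2-SVP in the gas phase, came out 1.8 kcal/mol too large, which counts as a hit.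

From one member to the other, the barrier in electronic energy above the complex of the two partners at ωB97M-V/def2-TZVP//B3LYP-D3(BJ)/def2-SVP in the gas phase of the acetamido member lies 1.2 kcal/mol below that of the methoxy member.

What does the change do at the transition state? The group stands on C7. The bond to look at is C2-C7. In the optimised structures, C2-C7 at the transition state of the methoxy member, 2.39 Å, is shorter than that bond at the transition state of the acetamido member, 2.49 Å.

The methylene end of the alkene puts the same question to the other forming bond, and C5-C3 at the transition state of the methoxy member, 2.43 Å, is shorter than that bond at the transition state of the acetamido member, 2.48 Å.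

How do the two forming bonds compare inside each member? Here C5-C3 at the transition state of the methoxy member, 2.43 Å, is longer than C2-C7, 2.39 Å. C5-C3 at the transition state of the acetamido member, 2.48 Å, and C2-C7, 2.49 Å, are about the same.

How far has each bond come? By bond order is meant the Wiberg bond order in the IAO basis, at B3LYP-D3(BJ)/def2-SVP. At the transition state of the methoxy member, C5-C3 and C2-C7 are about equally far along, and at the transition state of the acetamido member, C5-C3 and C2-C7 are about equally far along. The two members are about the same in the mean share of their change in bond order that the two forming bonds have made and the synchronicity, all at the transition state, and the transition state is early in both members.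

Where does the step end? The reaction energy in electronic energy between the minima at the two ends of the path at ωB97M-V/def2-TZVP//B3LYP-D3(BJ)/def2-SVP in the gas phase for the methoxy member, -61.6 kcal/mol, and that for the acetamido member, -62.6 kcal/mol, are about the same.

A second pair of barriers comes from the method behind the geometries: a barrier of 10.2 kcal/mol in electronic energy above the complex of the two partners at B3LYP-D3(BJ)/def2-SVP in the gas phase for the methoxy member, beside a barrier of 11.6 kcal/mol in electronic energy above the complex of the two partners at B3LYP-D3(BJ)/def2-SVP in the gas phase for the acetamido member.

Does the C2-C7 distance at the transition state go along with the barrier here?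

In this pair the lower barrier in electronic energy above the complex of the two partners at ωB97M-V/def2-TZVP//B3LYP-D3(BJ)/def2-SVP in the gas phase goes with the longer C2-C7 distance at the transition state.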